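I look at the drawing first: `C[C:7](=[CH2:9])[C:6](F)=[CH2:2].CCC[CH:5]=[O:4]>>CCC[C@@H:5]1[CH2:9][C:7](C)=[C:6](F)[CH2:2][O:4]1`. The forecaster thought the two new bonds should differ clearly in length at the transition state. The step drawn here, read from left to right, is a hetero-Diels-Alder reaction of a diene with a heterodienophile. Partner A is `[CH2:9]=[C:7](C)[C:6](=[CH2:2])F`, which bears C2, C6, C7 and C9, and partner B is `CCC[CH:5]=[O:4]`, which bears O4 and C5.

I read the changes off the structures, one at a time. C9-C5 forms. C2-O4 forms. C7-C6 rises to a double bond. C9-C7 drops to a single bond. C6-C2 drops to a single bond. C5-O4 drops to a single bond. A ring of six atoms closes in the product. The methyl group stands on C7 and the fluorine stands on C6. C9 is bonded to C7. C2 is bonded to C6. That fixes the atoms I have to watch.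

Now the forecaster's reasoning. The forecaster reasoned that C5 would be the electrophilic carbon of the carbonyl. It reasoned that C9 would be the more electron-rich end of the diene. The forecaster thought that the inductive pull of the fluorine would make C2 less nucleophilic. It also thought the attack of the oxygen lone pair on C2 would be weak. The forecaster expected C9-C5 to form ahead of C2-O4, and it expected C2-O4 to stay stretched out. It guessed a length for each bond from these points.

The forecaster judged that the aldehyde would be an unactivated and modest dienophile. It also judged that the diene would carry no strongly donating group. It guessed a figure for the barrier from those two points. The forecaster pictured one bond well on and the other barely begun, and it concluded that the transition state would be central overall.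

Now the calculation, one question at a time. What kind of path is this? Along the path the bonds change in one stage. The saddle point carries a single imaginary frequency of 582i cm-1.

How long is C9-C5 there? The optimised structure has C9-C5 at 2.01 Å at the transition state. The forecast of 2.10 Å for C9-C5 was 0.09 Å too long, which counts as a hit. For scale I note C9-C5 at 1.53 Å at the product end of the path.

Now C2-O4. The same structure has C2-O4 at 2.05 Å at the transition state. The forecast of 2.60 Å for C2-O4 was 0.55 Å too long. For its scale I note C2-O4 at 1.40 Å at the product end of the path. At the transition state the two new bonds are closer in length than the forecaster expected.

I move from lengths to electrons. Charges are IAO charges and bond orders are Wiberg bond orders in the IAO basis, at B3LYP-D3(BJ)/def2-SVP. How far have the two forming bonds come? I read a C9-C5 bond order of 0.49 at the transition state and a C2-O4 bond order of 0.35. C9-C5 stands at 50% of its change in bond order. C2-O4 stands at 36% of its change in bond order. On average the two forming bonds stand at 43% of their change in bond order. The blind forecast that the transition state would be central holds: this is a central transition state.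

I follow the charge between the two partners. Partner A has given up 0.21 e of charge at the transition state. Partner B has taken up 0.21 e of charge at the transition state.

Energies come last. Unless something else is named, an energy here is an electronic energy at ωB97M-V/def2-TZVP on geometries from B3LYP-D3(BJ)/def2-SVP in the gas phase and a barrier is counted from the separated molecules. The transition state computed for this step is the exo one. I start with the cost on each partner. I book an electronic distortion energy of partner A of 26.6 kcal/mol at B3LYP-D3(BJ)/def2-SVP in the gas phase. Beside it I book an electronic distortion energy of partner B of 16.5 kcal/mol at B3LYP-D3(BJ)/def2-SVP in the gas phase. Against those stands an electronic interaction energy of -18.7 kcal/mol between the two distorted partners at the transition state at B3LYP-D3(BJ)/def2-SVP in the gas phase. The whole step comes with a -26.3 kcal/mol reaction energy at ωB97M-V/def2-TZVP//B3LYP-D3(BJ)/def2-SVP in the gas phase, in electronic energy, between the separate, relaxed molecules of the two sides.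

How high is the climb? One set of structures, the saddle point and the minima on both sides as optimised at B3LYP-D3(BJ)/def2-SVP, gives a barrier in electronic energy above the separated molecules in the gas phase of 24.3 kcal/mol at B3LYP-D3(BJ)/def2-SVP, 23.4 kcal/mol at B3LYP-D3(BJ)/6-31G(d), 29.4 kcal/mol at M06-2X/6-311+G(d,p), 27.2 kcal/mol at M06-2X/6-31G(d) and 30.2 kcal/mol at ωB97M-V/def2-TZVP. The blind forecast of 27.0 kcal/mol for the barrier in electronic energy above the separated molecules at ωB97M-V/def2-TZVP//B3LYP-D3(BJ)/def2-SVP in the gas phase was 3.2 kcal/mol too low.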